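`C/[N+:9]([CH2-:4])=[CH:8]\C#N.C/[CH:6]=[CH:1]/C=O>>C[N:9]1[CH2:4][C@@H:6](C)[C@H:1](C=O)[C@H:8]1C#N`

`C/[N+:9]([CH2-:4])=[CH:8]\C#N.CS(=O)(=O)/[CH:1]=[CH:6]/C>>CS(=O)(=O)[C@@H:1]1[C@@H:8](C#N)[N:9](C)[CH2:4][C@H:6]1C`

The pair shown is made of two reactions of a single class: from left to right as drawn, a 1,3-dipolar cycloaddition of an azomethine ylide to an alkene each time.

The formyl member and the methylsulfonyl member differ in a single group on C1: a formyl group in the one, a methylsulfonyl group in the other. On the left-hand side of each reaction stand two molecules. One is the azomethine ylide, common to both members: N9 carries a methyl group and a positive formal charge, C4 is a methylene end with a negative formal charge, and C8 bears a cyano group. The other is an alkene with a double bond between C1 and C6, a methyl group on C6 and the varied group on C1. On the right-hand side of each reaction stands one molecule, with a five-membered ring made up of N9, C4, C6, C1 and C8. For both members, the new bonds are C8-C1 and C4-C6. C1-C6 drops to a single bond. The carbon-nitrogen double bond of the ylide is single on the right-hand side, and the two formal charges are gone. The varied group stands directly on C1 on both sides, and so on an atom whose bonds change. In the ring, that atom is bonded to C8 and C6.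

Only the medium changes; the reaction energies stay electronic and at B3LYP-D3(BJ)/def2-SVP; a reaction energy is, for both members, the difference between the separate, relaxed molecules of the two sides, left-hand side subtracted from right-hand side; the four numbers rest on the structures optimised in the gas phase; reaction energies are ranked with their signs, the more negative being the lower, and not ranked at 1.0 kcal/mol or less apart.

In the gas phase, -52.6 kcal/mol is computed as the reaction energy of the formyl member, -60.7 kcal/mol as that of the methylsulfonyl member; the two differ by 8.1 kcal/mol, with the methylsulfonyl member the lower.

For the reaction energy in a conductor-like polarizable continuum model of acetonitrile the calculation returns -46.8 kcal/mol for the formyl member and -54.4 kcal/mol for the methylsulfonyl member: a difference of 7.6 kcal/mol, and the methylsulfonyl member lies lower.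

The methylsulfonyl member's reaction energy less the formyl member's equals the energy of an exchange on paper, in which the methylsulfonyl member's reaction runs forwards and the formyl member's backwards.

From the gas phase to the conductor-like model of acetonitrile, +5.8 kcal/mol is the shift of the formyl member's reaction energy and +6.3 kcal/mol that of the methylsulfonyl member's: the difference goes from -8.1 kcal/mol to -7.6 kcal/mol, a change of 0.5 kcal/mol.

From 354 reactions of this class 381 pairs were formed and counted: a pair's difference changes by a median of 0.5 kcal/mol, against 4.3 kcal/mol for a reaction energy alone, both as sizes; in eight pairs out of ten the change is 1.0 kcal/mol or less; 298 pairs can be ranked in the gas phase, and in the conductor-like model of acetonitrile the ranking is unchanged in 280, reversed in none and lost, as too close, in 18; this pair is part of that count.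

On a further pair from this class, no correction is applied: the difference in the gas phase is taken over in the conductor-like model of acetonitrile, and eight times out of ten that misses by 1.0 kcal/mol or less; in 280 of the 298 ranked pairs the lower member stays the same; single reaction energies are shifted at least twice as much, 4.3 kcal/mol against 0.5 kcal/mol in the median; the counts compare one setting with the other and give no verdict on the continuum model.

This pair's own difference changes by 0.5 kcal/mol between the two settings, within the rule's 1.0 kcal/mol; the methylsulfonyl member stays the lower member, in the gas phase and in the conductor-like model of acetonitrile.

How often such an estimate holds was counted on some computed cases of the class; for further cases it may hold less often.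

On the same geometries the more reliable ωB97M-V/def2-TZVP gives gas-phase reaction energies of -60.9 kcal/mol for the formyl member and -65.5 kcal/mol for the methylsulfonyl member.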